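`CS[C:5](=[S:3])[O:4][C:8](C)(C)[CH2:9]C1CC1>>CS[C:5]([SH:3])=[O:4].C[C:8](C)=[CH:9]C1CC1`

`CS[C:5](=[S:3])[O:4][C:8](C)(C)[CH2:9]CC#N>>CS[C:5]([SH:3])=[O:4].C[C:8](C)=[CH:9]CC#N`

The two reactions drawn here belong to one class: read from left to right, each is a Chugaev elimination.

The two structures differ in one group, the substituent on C9: a cyclopropyl ring, joined through one ring carbon, in the cyclopropyl member, and a cyanomethyl group, whose methylene carbon is bonded to C9 and carries the cyano group, in the cyanomethyl member. C9 loses a bond in the reaction, and the changed group sits directly on that reacting atom. The remaining atoms are common to the two members. Each reactant is a xanthate ester: C5 bears a methylthio group, the thione sulfur S3 and O4, and O4 links C5 to C8, a tertiary carbon that carries two methyl groups and is bonded to C9. In the same step, the H9-S3 bond forms, and the H9-C9 and C8-O4 bonds break. H9, S3, C5, O4, C8 and C9 make up a ring of six atoms at the transition state. C9-C8 rises to a double bond, O4-C5 rises to a double bond, and C5-S3 drops to a single bond. One product, common to the two members, is a dithiocarbonate in which C5 keeps the methylthio group and S3 carries the former H9. The other is a trisubstituted alkene, with two methyl groups on C8 and, on C9, one hydrogen and the changed group.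

Electronic energy and the gas phase apply to every barrier here; the two barriers have the same kind of zero: the reactant at its lowest located minimum; gaps of 1.0 kcal/mol or less are left uncalled; one set of geometries, from B3LYP-D3(BJ)/def2-SVP, serves both levels. The barriers at B3LYP-D3(BJ)/def2-SVP are 26.8 kcal/mol for the cyclopropyl member and 28.7 kcal/mol for the cyanomethyl member: the cyclopropyl member has the lower barrier, by 1.9 kcal/mol. At B3LYP-D3(BJ)/def2-TZVP the calculation gives 24.9 kcal/mol for the cyclopropyl member and 26.0 kcal/mol for the cyanomethyl member, a gap of 1.1 kcal/mol with the cyclopropyl member as the lower. With the change of level the cyclopropyl member's barrier moves by -1.9 kcal/mol and the cyanomethyl member's by -2.7 kcal/mol: the gap (the cyanomethyl member's barrier less the cyclopropyl member's) goes from +1.9 kcal/mol to +1.1 kcal/mol and so moves by 0.8 kcal/mol. For the 119 pairs counted in this class, which 134 reactions make up, a single barrier moves by a median of 1.9 kcal/mol, the gap of a pair by a median of 0.7 kcal/mol, signs left aside; eight of ten gaps stay within 1.3 kcal/mol; the order that is called at B3LYP-D3(BJ)/def2-SVP, in 86 pairs, stands at B3LYP-D3(BJ)/def2-TZVP in 64, is turned round in none and is too close to call in 22; this pair is among those counted. Where a further pair of the class comes in, carry the gap over from B3LYP-D3(BJ)/def2-SVP to B3LYP-D3(BJ)/def2-TZVP unchanged and allow 1.3 kcal/mol, which covers eight cases of ten; the barriers themselves move at least twice as far: 1.9 kcal/mol in the median against 0.7 kcal/mol; none of these numbers says how accurate either level is. The gap of this pair moves by 0.8 kcal/mol, which lies within the 1.3 kcal/mol that covers eight cases of ten; and the order stands: the lower barrier is the cyclopropyl member's at B3LYP-D3(BJ)/def2-SVP and at B3LYP-D3(BJ)/def2-TZVP.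

How often such an estimate holds was counted on some computed cases of the class; for further cases it may hold less often.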